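`C[C:9]#[C:8][C:6]1([O:1][S:4]C)CCCC1`

Start with what sits on the reacting atoms. C6 is a ring carbon, and it carries O1 and the alkyne carbon C8. O1 is bonded to S4, and S4 bears a methyl group. At the far end of the triple bond stands C9, which carries a methyl group of its own. Here is the step as drawn, reactant on the left and product on the right: `C[C:9]#[C:8][C:6]1([O:1][S:4]C)CCCC1>>C[C:9](=[C:8]=[C:6]1CCCC1)[S@@:4](C)=[O:1]`. As drawn, from left to right, this step is a [2,3]-sigmatropic rearrangement of a propargylic sulfenate to an allenyl sulfoxide.

Which bonds must change? Read the two sides against each other: C9-S4 forms and C6-O1 breaks. C8-C6 rises to a double bond, and O1-S4 rises to a double bond. C9-C8 is triple on the left and double on the right, so C8 ends up in the middle of an allene.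

What would you expect from the structures alone? The forecaster reasoned that one shift across these atoms would be enough. The forecaster expected one stage with no intermediate on the way. The forecaster thought that the fully substituted C6 would give up O1 easily. It expected that bringing S4 to C9 past the methyl group would cost more. The forecaster concluded that C6-O1 would change before C9-S4. The forecaster judged the overall change to be downhill, and it expected a transition state reached early. It also reasoned that the easy departure from C6 would put the barrier on the lower side.

Two conventions come next. For the energies, unless something else is named, barriers are counted from the minimum at the reactant end of the path and given in electronic energy, in the gas phase, at B3LYP-D3(BJ)/def2-SVP. For the bonds, by bond order is meant the Wiberg bond order in the IAO basis.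

How many stages does the path have? The blind forecast that the path would run in one stage holds: the path runs in one stage.

Where does the transition state lie? The transition state is reached at 44% of the stretch of the path in which the bonds change. Now look at C9-S4 and C6-O1. 44% into the stretch of the path in which the bonds change, the electronic energy at B3LYP-D3(BJ)/def2-SVP in the gas phase stands at 19.8 kcal/mol above the minimum at the reactant end of the path; C9-S4 is 2.44 Å long (bond order 0.30), C6-O1 is 2.02 Å long (0.37).

Do these two bonds change one after the other? The blind forecast that C6-O1 would change before C9-S4 along the path has the numbers leaning for it: they put C6-O1 ahead at the transition state, though not by enough on every measure for a firm call.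

As for how far the bonds have come at the saddle point, the blind forecast that the transition state would be early does not hold: at the transition state the two forming and breaking bonds stand, on average, at 49% of their change in bond order; under 40% counts as early and over 60% as late, so it is central; the per cent of the stretch measures something else, the place on the way.

How high is the climb? The calculation arrives at a barrier that comes to 23.1 kcal/mol above the minimum at the reactant end of the path, in electronic energy at ωB97M-V/def2-TZVP//B3LYP-D3(BJ)/def2-SVP in the gas phase. Beside it stands a barrier that comes to 19.8 kcal/mol above the minimum at the reactant end of the path, in electronic energy at B3LYP-D3(BJ)/def2-SVP in the gas phase. The blind forecast of 19.0 kcal/mol for the barrier in electronic energy above the minimum at the reactant end of the path at B3LYP-D3(BJ)/def2-SVP in the gas phase was 0.8 kcal/mol too low, which counts as a hit.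

Further on, turn back to C9-S4 and C6-O1. 99% into the stretch of the path in which the bonds change, the electronic energy at B3LYP-D3(BJ)/def2-SVP in the gas phase stands at 10.9 kcal/mol above the minimum at the reactant end of the path; C9-S4 is 1.91 Å long (bond order 0.73), C6-O1 is 2.60 Å long (0.06). The path goes on beyond the point at 99% of that stretch: the energy there is still 2.4 kcal/mol above the minimum at the product end of the path. The whole step comes with an 8.5 kcal/mol reaction energy between the minima at the two ends of the path, in electronic energy at B3LYP-D3(BJ)/def2-SVP in the gas phase. A basis as small as def2-SVP describes oxidised sulfur poorly. This step's reaction energy is better taken from ωB97M-V/def2-TZVP, which on the same geometries gives +0.7 kcal/mol.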